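`FC(F)(F)[C:3]#[N+:1][O-:8].CS[CH:9]=[CH2:4]>>CS[C@H:9]1[C:3](C(F)(F)F)=[N:1][O:8][CH2:4]1`

`CC[C:3]#[N+:1][O-:8].CS[CH:9]=[CH2:4]>>CC[C:3]1=[N:1][O:8][CH2:4][C@@H:9]1SC`

Each of the two reactions drawn here, read from left to right, is a 1,3-dipolar cycloaddition of a nitrile oxide to an alkene.

One group is changed between the two structures, the one on C3: the trifluoromethyl member carries a trifluoromethyl group there, the ethyl member an ethyl group. Nothing else differs in the reactants. The nitrile oxide in each member is a chain of three atoms: C3 triple-bonded to N1, and N1 singly bonded to O8, with a formal positive charge on N1 and a formal negative charge on O8. The alkene partner is methyl vinyl sulfide in both members: C9 double-bonded to the terminal carbon C4, with a methylthio group on C9. Two bonds form, the same two in both members: C3-C9 and O8-C4. None breaks. C9-C4 drops to a single bond, and C3-N1, triple in the nitrile oxide, is drawn double in the product. The changed group sits directly on C3, an atom that gains a bond, and it stays there. The products are neutral isoxazolines, each with a ring of five atoms: C3, N1, O8, C4 and C9. C9 keeps its methylthio group and is a stereocentre in both products.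

Each structure is the one optimised at B3LYP-D3(BJ)/def2-SVP, whatever the level of its energy; the two barriers have the same kind of zero: the separated molecules; a gap is called only where it is larger than 1.0 kcal/mol; all barriers here are electronic energies in the gas phase.

The trifluoromethyl member comes to a barrier of 16.6 kcal/mol at B3LYP/def2-SVP, the ethyl member to one of 19.0 kcal/mol, a gap of 2.4 kcal/mol with the trifluoromethyl member as the lower.

The barriers at B3LYP-D3(BJ)/def2-SVP are 9.2 kcal/mol for the trifluoromethyl member and 11.1 kcal/mol for the ethyl member; the gap is 1.9 kcal/mol, and the lower barrier is the trifluoromethyl member's.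

Set against B3LYP/def2-SVP, B3LYP-D3(BJ)/def2-SVP moves the trifluoromethyl member's barrier by -7.4 kcal/mol and the ethyl member's by -7.9 kcal/mol; with its sign, as the ethyl member's barrier less the trifluoromethyl member's, the gap reads +2.4 kcal/mol and then +1.9 kcal/mol: a move of 0.5 kcal/mol.

Taking the counted pairs of the class together, 781 pairs of 884 reactions, a barrier's move has a median size of 7.6 kcal/mol, a gap's move one of 0.5 kcal/mol, and eight of ten gaps move by no more than 1.2 kcal/mol; counted over the 420 pairs whose gap is called at B3LYP/def2-SVP: the same order at B3LYP-D3(BJ)/def2-SVP in 353, the other order in 8, too close to call in 59; this pair is among those counted.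

Turning to a further pair of the class, the gap at B3LYP/def2-SVP carries over to B3LYP-D3(BJ)/def2-SVP as it is, within 1.2 kcal/mol in eight cases of ten; a single barrier is another matter: its median move, 7.6 kcal/mol, is at least twice the gap's, 0.5 kcal/mol; the 1.2 kcal/mol comes from the spread of the gaps' moves and says nothing of the error of either level.

For this pair the gap's move is 0.5 kcal/mol: within the 1.2 kcal/mol that covers eight cases of ten; the trifluoromethyl member has the lower barrier at B3LYP/def2-SVP and at B3LYP-D3(BJ)/def2-SVP alike: the order holds.

How often such an estimate holds was counted on some computed cases of the class; for further cases it may hold less often.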